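`O[CH2:4]O.C[C:3](N)=[O:6]`

Two hydroxyl groups and two hydrogens sit on C4 of methanediol, `O[CH2:4]O`, and one of those hydrogens is called H4 here. Acetamide, `C[C:3](N)=[O:6]`, has a methyl group and an amino group on its carbonyl carbon C3, and O6 is the carbonyl oxygen, double-bonded to C3. The step as drawn is `O[CH2:4]O.C[C:3](N)=[O:6]>>C[C:3](N)([OH:6])[CH:4](O)O`. Its class: steps of two public data sets, computed anew, in which bonds between the same elements form, break and change their order in the same pattern.

Both molecules are neutral as drawn, and the step turns two molecules into one, with nothing split off. The reacting atoms are C3, C4, H4 and O6. The two hydroxyl groups on C4 carry no labels, and neither do the methyl and amino groups on C3: they stay where they are, on the same carbons, and none of their bonds stands among the changes.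

Two bonds form and one breaks. C4-C3 forms, joining the two carbons. C4-H4 breaks, and H4-O6 forms, so H4 leaves the carbon of the diol and ends up on the carbonyl oxygen of the amide. C3-O6 drops to a single bond. All four changes belong to the same step, and at the saddle point the reacting atoms form a ring of four atoms.

What is new in the product, `C[C:3](N)([OH:6])[CH:4](O)O`, is the carbon-carbon bond and a hydroxyl group made from O6 and the former H4. C3 now bears the methyl group, the amino group, that hydroxyl group and C4, while C4 bears its two original hydroxyl groups, one remaining hydrogen and C3.

On geometries from B3LYP-D3(BJ)/def2-SVP throughout: electronic energies in the gas phase, with barriers from the separated molecules. From M06-2X/def2-TZVP to ωB97M-V/def2-TZVP this step's barrier goes from 76.7 kcal/mol to 77.3 kcal/mol: by +0.6 kcal/mol. For that change the class's median is +0.6 kcal/mol over 89 steps computed alike; eight of ten lie between -0.9 kcal/mol and +1.2 kcal/mol; this step lies inside that span. A next step of this class computed alike: its barrier at M06-2X/def2-TZVP plus the class's median, give or take 1.5 kcal/mol, is what to expect at ωB97M-V/def2-TZVP: it held in eight of ten or more of these steps. For this step the sum is 77.3 kcal/mol and the barrier at ωB97M-V/def2-TZVP 77.3 kcal/mol: 0.0 kcal/mol apart, within the allowance; without the median added the miss is 0.6 kcal/mol; this step is itself among the 89 steps counted.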